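`c1c([c:4]c(c(N)c1)N(C(c1ccccc1)=O)C[CH:7]=[CH2:6])-c1csc2ccccc12`

The bonds to watch are C6-C4 and C6-C7, in the step as drawn: `c1c([c:4]c(c(N)c1)N(C(c1ccccc1)=O)C[CH:7]=[CH2:6])-c1csc2ccccc12>>c1(-c2c3ccccc3sc2)[c:4]2c(c(N)cc1)N(C[CH:7][CH2:6]2)C(c1ccccc1)=O`. As drawn, the step is an attack of an aryl radical on an allyl group that makes a six-membered ring. C6-C4 forms. C6-C7 turns into a single bond. No bond is drawn as breaking.

Now the neighbours. C4 is the ring carbon with the open valence, and it is bonded to two ring carbons: one carries the benzothiophene, the other carries the amide nitrogen. That nitrogen also holds the benzoyl group and the allyl group. An amino group stands on the next ring carbon. C6 is the methylene end of the allyl group and C7 is its inner carbon. In the product, C7 carries the open valence.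

Two things are open for me. How close are C6 and C4 at the transition state? And how much has the double bond stretched there? For comparison, the allyl double bond shows C6-C7 of length 1.32 Å at the reactant end of the path. The optimised geometry has a C6-C4 separation of 2.36 Å at the transition state and C6-C7 at 1.34 Å in the transition state. What lengths do the two bonds reach once the ring is closed? The computed values are C6-C4 at 1.51 Å at the path's end and C6-C7 at 1.49 Å at the path's product end.

Next come the energies, and for those, gas-phase electronic energy is meant, measured from the minimum on the reactant side. The origin of both energies and geometries is OrbMol v2 (a neural network potential). How high is the climb for this closure? The calculation shows a barrier of 3.5 kcal/mol. And where does the step finish? The closure comes with a -39.3 kcal/mol reaction energy from the first minimum to the last. One initial conformer lies behind the barrier. The potential mimics ωB97M-V in def2-TZVPD.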